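`COC/[C:5](=[N:9]\C)[CH-:4][N+:6]#[C:1]c1ccccc1`

A: The bond to make is C1-N9, and nothing has to break outright, as the drawing shows: `COC/[C:5](=[N:9]\C)[CH-:4][N+:6]#[C:1]c1ccccc1>>COC[c:5]1[n:9](C)[c:1](-c2ccccc2)[n:6][cH:4]1`.

B: What else has to change in the drawn bonding?

A: C4-C5 rises to a double bond. C5-N9 drops to a single bond. C1-N6 is a triple bond on the left, with the positive formal charge on N6 and the negative one on C4, and a double bond on the right, in the drawing with alternating bonds. The atoms C1, N6, C4, C5 and N9 make up the five-membered ring of the product. The phenyl group stays on C1, the methoxymethyl group on C5 and the methyl group on N9.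

The step drawn here, read from left to right, is a ring closure of a C-imidoyl nitrile ylide to an imidazole.

B: Where do the structures come from?

A: The saddle point and the minima on both sides were optimised at B3LYP-D3(BJ)/def2-SVP. Every other level is a single point on those structures.

B: Then two questions are open. How high is the barrier at each level, and how far does each number lie from the value at the level of the geometry?

A: Barriers first. For all that comes, energies are given in electronic energy at B3LYP-D3(BJ)/def2-SVP in the gas phase and a barrier is counted from the reactant at its lowest located minimum, unless something else is named. The step has a barrier that comes to 1.9 kcal/mol above the reactant at its lowest located minimum, in electronic energy at B3LYP-D3(BJ)/def2-SVP in the gas phase.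

B: And with the basis set changed, at B3LYP-D3(BJ)/def2-TZVP?

A: That single point yields a barrier that comes to 2.1 kcal/mol above the reactant at its lowest located minimum, in electronic energy at B3LYP-D3(BJ)/def2-TZVP//B3LYP-D3(BJ)/def2-SVP in the gas phase.

B: And the next two levels?

A: The first gives the step a barrier that comes to 1.3 kcal/mol above the reactant at its lowest located minimum, in electronic energy at PBE0-D3(BJ)/def2-SVP//B3LYP-D3(BJ)/def2-SVP in the gas phase. The second gives it a barrier that comes to 1.4 kcal/mol above the reactant at its lowest located minimum, in electronic energy at PBE0-D3(BJ)/def2-TZVP//B3LYP-D3(BJ)/def2-SVP in the gas phase.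

B: What about the remaining two levels?

A: Here the step has a barrier that comes to 1.9 kcal/mol above the reactant at its lowest located minimum, in electronic energy at ωB97X-D/def2-SVP//B3LYP-D3(BJ)/def2-SVP in the gas phase. The last single point yields a barrier that comes to 1.8 kcal/mol above the reactant at its lowest located minimum, in electronic energy at ωB97M-V/def2-TZVP//B3LYP-D3(BJ)/def2-SVP in the gas phase.

B: Where does the imidazole lie, level by level, in the same order?

A: The step has a reaction energy that comes to -62.3 kcal/mol between the reactant and the product, each at its lowest located minimum, in electronic energy at B3LYP-D3(BJ)/def2-SVP in the gas phase. Next comes a reaction energy that comes to -59.1 kcal/mol between the reactant and the product, each at its lowest located minimum, in electronic energy at B3LYP-D3(BJ)/def2-TZVP//B3LYP-D3(BJ)/def2-SVP in the gas phase. For the third entry there is a reaction energy that comes to -69.9 kcal/mol between the reactant and the product, each at its lowest located minimum, in electronic energy at PBE0-D3(BJ)/def2-SVP//B3LYP-D3(BJ)/def2-SVP in the gas phase. The fourth is a reaction energy that comes to -67.4 kcal/mol between the reactant and the product, each at its lowest located minimum, in electronic energy at PBE0-D3(BJ)/def2-TZVP//B3LYP-D3(BJ)/def2-SVP in the gas phase. Then there is a reaction energy that comes to -71.7 kcal/mol between the reactant and the product, each at its lowest located minimum, in electronic energy at ωB97X-D/def2-SVP//B3LYP-D3(BJ)/def2-SVP in the gas phase. The list closes with a reaction energy that comes to -69.8 kcal/mol between the reactant and the product, each at its lowest located minimum, in electronic energy at ωB97M-V/def2-TZVP//B3LYP-D3(BJ)/def2-SVP in the gas phase.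

B: Back to the barrier, then, and to the second question. What is the shift at B3LYP-D3(BJ)/def2-TZVP?

A: In electronic energy in the gas phase, the change from B3LYP-D3(BJ)/def2-SVP to B3LYP-D3(BJ)/def2-TZVP//B3LYP-D3(BJ)/def2-SVP moves the barrier, counted from the reactant at its lowest located minimum, by 0.2 kcal/mol: the two values count as about the same.

B: And for the two levels after it?

A: In electronic energy in the gas phase, the change from B3LYP-D3(BJ)/def2-SVP to PBE0-D3(BJ)/def2-SVP//B3LYP-D3(BJ)/def2-SVP moves the barrier, counted from the reactant at its lowest located minimum, by 0.6 kcal/mol: the two values count as about the same. Next, in electronic energy in the gas phase, the change from B3LYP-D3(BJ)/def2-SVP to PBE0-D3(BJ)/def2-TZVP//B3LYP-D3(BJ)/def2-SVP moves the barrier, counted from the reactant at its lowest located minimum, by 0.5 kcal/mol: the two values count as about the same.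

B: What remains for the last two?

A: In electronic energy in the gas phase, the change from B3LYP-D3(BJ)/def2-SVP to ωB97X-D/def2-SVP//B3LYP-D3(BJ)/def2-SVP moves the barrier, counted from the reactant at its lowest located minimum, by 0.0 kcal/mol: the two values count as about the same. Finally, in electronic energy in the gas phase, the change from B3LYP-D3(BJ)/def2-SVP to ωB97M-V/def2-TZVP//B3LYP-D3(BJ)/def2-SVP moves the barrier, counted from the reactant at its lowest located minimum, by 0.1 kcal/mol: the two values count as about the same.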